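A forecaster working blind sees the drawn structures, the bonds that change, the level, the medium and the question, and it sees no computed number. The step as drawn is `CC(C)(C)[N+:8](=[CH2:9])[O-:5].CC(=O)O[CH:3]=[CH2:1]>>CC(=O)O[C@@H:3]1[CH2:9][N:8](C(C)(C)C)[O:5][CH2:1]1`. The step drawn here, read from left to right, is a 1,3-dipolar cycloaddition of a nitrone to an alkene. Partner A is `[CH2:9]=[N+:8]([O-:5])C(C)(C)C`, which bears O5, N8 and C9, and partner B is `[CH2:1]=[CH:3]OC(C)=O`, which bears C1 and C3.

In partner A, N8 carries the tert-butyl group and a formal positive charge, O5 carries a formal negative charge, and C9 is a methylene end doubly bonded to N8. In partner B, the acetoxy group stands on C3, and C1 is the methylene end of the double bond. The drawing has two new bonds, C9-C3 and O5-C1, and they close a ring of five atoms: C3, C9, N8, O5 and C1. In that ring, O5 is bonded to N8 and C1, C9 is bonded to N8 and C3, and the acetoxy group stands on C3, with the tert-butyl group on N8. In the drawing, C9-N8 and C3-C1 each drop to a single bond.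

The forecaster reasoned that the acetoxy oxygen on C3 would donate into the alkene. It expected this to raise the electron density on C1. The forecaster judged that C9 would be a good acceptor. The forecaster concluded that this pairing would keep the barrier in check, and it guessed a figure for the climb, but the pairing is mistaken here, since the drawn step joins C9 to C3 and the electron-rich C1 to O5. The forecaster expected C9-C3 to be the shorter contact at the transition state, and it guessed O5-C1 to be the longer one. It reasoned that the attack of O5 on C1 would lag. The forecaster thought that both distances would stay far from final bond lengths. It reasoned that this distance and the exothermic character of the step would place the transition state early.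

Energies are given in electronic energy at PBE0-D3(BJ)/def2-TZVP//B3LYP-D3(BJ)/def2-SVP in the gas phase and a barrier is counted from the separated molecules, unless something else is named. The step has a barrier of 7.7 kcal/mol above the separated molecules, in electronic energy at B3LYP-D3(BJ)/def2-SVP in the gas phase. Next comes a barrier of 11.1 kcal/mol above the separated molecules, in electronic energy at PBE0-D3(BJ)/def2-TZVP//B3LYP-D3(BJ)/def2-SVP in the gas phase. The blind forecast of 13.0 kcal/mol for the barrier in electronic energy above the separated molecules at PBE0-D3(BJ)/def2-TZVP//B3LYP-D3(BJ)/def2-SVP in the gas phase came out 1.9 kcal/mol too high, which counts as a hit.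

What do the two partners pay to reach that geometry? The electronic distortion energy of partner A at B3LYP-D3(BJ)/def2-SVP in the gas phase, 14.7 kcal/mol, is larger than that of partner B, 11.9 kcal/mol. Set against these costs stands an electronic interaction energy of -18.8 kcal/mol between the two distorted partners at the transition state at B3LYP-D3(BJ)/def2-SVP in the gas phase. The whole step comes to a reaction energy of -32.7 kcal/mol between the separate, relaxed molecules of the two sides, in electronic energy at PBE0-D3(BJ)/def2-TZVP//B3LYP-D3(BJ)/def2-SVP in the gas phase.

The geometry of the saddle point comes next. The optimised structure has a C9-C3 distance of 2.08 Å at the transition state. The forecast of 2.18 Å for C9-C3 came out 0.10 Å too long, which counts as a hit. The oxygen side of the ring shows an O5-C1 distance of 2.08 Å. The forecast of 2.30 Å for O5-C1 came out 0.22 Å too long. The closed ring has a C9-C3 distance of 1.54 Å at the product end of the path and an O5-C1 distance of 1.43 Å.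

To follow the bonds themselves, note that the bond orders are of Wiberg's kind, in the IAO basis and the charges are IAO charges, at B3LYP-D3(BJ)/def2-SVP. Along the path the bonds change in one stage. The bond order of C9-C3 at the transition state, 0.44, and that of O5-C1, 0.39, are about the same. Within the two partners the saddle point carries a C9-N8 bond order of 1.34 at the transition state, a C3-C1 bond order of 1.46 and an N8-O5 bond order of 1.22. C9-C3 has made 45% of its change in bond order, and O5-C1 has made 40% of its change in bond order. The two forming bonds have made 42% of their change in bond order on average. The blind forecast that the transition state would be early does not hold: the saddle point is central.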